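Which bonds have to be made and broken in `O=[N+]([O-])[C:5](CCC/[CH:2]=[CH:3]/[CH:7]=[CH2:6])=[CH2:1]>>O=[N+]([O-])[C@@:5]12CCC[C@@H:2]1[CH:3]=[CH:7][CH2:6][CH2:1]2`?

C6-C1 and C2-C5 are the two bonds to be made, and four further bonds among the same six carbons change their order. The step drawn here, read from left to right, is an intramolecular Diels-Alder reaction.

The reactant `[CH2:6]=[CH:7]/[CH:3]=[CH:2]/CCC[C:5](=[CH2:1])[N+](=O)[O-]` is one open chain, and both reacting parts lie in it. Read along that chain, the diene runs over four carbons: C2, C3, C7 and C6. As drawn, C3-C2 and C6-C7 are double bonds, joined by the single bond C7-C3, and C3-C2 is drawn trans. C6 is a methylene end with two hydrogens. C3 and C7 carry one hydrogen each, and C2 carries one hydrogen and the chain. The other reacting part is the double bond C1-C5. C1 is a methylene end with two hydrogens. C5 carries the nitro group, with its formal plus charge on nitrogen and its formal minus charge on one oxygen, and it also carries the chain. Three methylene groups make up the link from C5 to C2.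

From left to right, C3-C2 drops to a single bond, C6-C7 drops to a single bond, C1-C5 drops to a single bond, and C7-C3 rises to a double bond.

The product `O=[N+]([O-])[C@:5]12[CH2:1][CH2:6][CH:7]=[CH:3][C@H:2]1CCC2` has a new six-membered ring of C1, C5, C2, C3, C7 and C6, with its double bond at C7-C3. Fused to it along C2-C5 is a new five-membered ring, closed by the three methylene groups. C5 now carries the nitro group and four-way substitution is complete there: C1, C2, the chain and nitrogen. C2 keeps its hydrogen and is bonded to C3, C5 and the chain.

Both barriers are electronic energies in the gas phase, counted from the reactant at its lowest located minimum, on geometries from B3LYP-D3(BJ)/def2-SVP. From B3LYP-D3(BJ)/def2-SVP to B3LYP-D3(BJ)/def2-TZVP this step's barrier goes from 16.7 kcal/mol to 19.8 kcal/mol: by +3.1 kcal/mol. Of its class 329 steps are computed alike: for them that move has a median of +2.9 kcal/mol, and eight of ten lie between +1.6 kcal/mol and +4.2 kcal/mol: this step lies inside that span. A next step of this class computed alike: its barrier at B3LYP-D3(BJ)/def2-SVP plus the class's median, give or take 1.3 kcal/mol, is what to expect at B3LYP-D3(BJ)/def2-TZVP: it held in eight of ten or more of these steps. For this step the sum is 19.6 kcal/mol and the barrier at B3LYP-D3(BJ)/def2-TZVP 19.8 kcal/mol: 0.2 kcal/mol apart, within the allowance.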